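We put the step on the board, `C[C:4]#[N+:9][O-:5].CC(C)(Br)[CH:3]=[O:6]>>CC(C)(Br)[C@@H:3]1[O:5][N:9]=[C:4](C)[O:6]1`, and begin with the bonds: C4-O6 forms and O5-C3 forms. O6-C3 drops to a single bond, and C4-N9 is drawn triple on the left and double on the right. As drawn, from left to right, this step is a 1,3-dipolar cycloaddition of a nitrile oxide to a carbonyl group. Partner A is `C[C:4]#[N+:9][O-:5]`, which bears C4, O5 and N9, and partner B is `CC(C)(Br)[CH:3]=[O:6]`, which bears C3 and O6. On partner A, C4 carries a methyl group; on partner B, C3 carries a hydrogen and a carbon that bears a bromine and two methyl groups. The product is a ring of five atoms, with C3 joined to both O5 and O6.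

Several things are open on the board. How long are the two new bonds at the saddle point, and how far has each come there? Which partner gives up electrons? What does it cost to bend each partner into shape? How high is the climb, and where does the step end?

Let us take the geometry to begin with. The optimised saddle point has 1.95 Å for C4-O6 and 2.13 Å for O5-C3 at the transition state. In the finished ring we find a C4-O6 distance of 1.36 Å at the product end of the path and an O5-C3 distance of 1.43 Å. To say how far the bonds have come, we need a measure: by bond order is meant the Wiberg bond order in the IAO basis, by charge the IAO charge, at B3LYP-D3(BJ)/def2-SVP. The bond order of C4-O6 at the transition state, 0.31, and that of O5-C3, 0.30, are about the same. As for the progress of each, C4-O6 has made 30% of its change in bond order at the transition state, and O5-C3 has made 32% of its change in bond order. Among the bonds already present in the partners, we find C4-N9 with a bond order of 2.15, O6-C3 with a bond order of 1.55 and N9-O5 with a bond order of 1.29. The path runs in one stage, and the saddle point is early.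

Now to the electrons. Partner A has given up 0.09 e of charge at the transition state, and partner B has taken up 0.09 e of charge at the transition state.

We turn to energies. Unless something else is named, an energy here is a free energy (low modes after Grimme, 1 atm) at ωB97M-V/def2-TZVP on geometries from B3LYP-D3(BJ)/def2-SVP in the gas phase and a barrier is counted from the complex of the two partners. The calculation gives a barrier that comes to 17.7 kcal/mol in free energy (low modes after Grimme, 1 atm) above the complex of the two partners at ωB97M-V/def2-TZVP//B3LYP-D3(BJ)/def2-SVP in the gas phase. What does bending each partner cost? In the calculation, the electronic distortion energy of partner A at B3LYP-D3(BJ)/def2-SVP in the gas phase, 25.6 kcal/mol, is larger than that of partner B, 6.2 kcal/mol. The two bent partners then meet with an electronic interaction energy of -24.8 kcal/mol between the two distorted partners at the transition state at B3LYP-D3(BJ)/def2-SVP in the gas phase. Computed from end to end, the step closes with a reaction energy of -30.2 kcal/mol in free energy (low modes after Grimme, 1 atm) between the minima at the two ends of the path at ωB97M-V/def2-TZVP//B3LYP-D3(BJ)/def2-SVP in the gas phase.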